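`O=[C:7]=[C:3](F)F.FC(F)(F)[C:1]#[C:4]C1OCCO1`

Two bonds have to be made, C3-C4 and C7-C1, and we write them on the board inside the whole reaction: `O=[C:7]=[C:3](F)F.FC(F)(F)[C:1]#[C:4]C1OCCO1>>O=[C:7]1[C:3](F)(F)[C:4](C2OCCO2)=[C:1]1C(F)(F)F`. The drawing cuts no bond outright. C3-C7 is double in the ketene and drops to a single bond. C1-C4 is triple on the left and double on the right. C3 keeps its two fluorines, C1 its trifluoromethyl group and C4 its dioxolane ring. The product has a four-membered ring. The step drawn here, read from left to right, is a [2+2] cycloaddition of a ketene with an alkyne to a cyclobutenone.

So what do we write down as the barrier of this step? How high is its saddle point, and does that height stay one number when we change the kind of energy?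

Let us fix our starting convention: here the level is ωB97M-V/def2-TZVP//B3LYP-D3(BJ)/def2-SVP in the gas phase, energies are told in electronic energy and a barrier is measured from the separated molecules, save where something else is named. On that footing the calculation gives a barrier that comes to 8.5 kcal/mol in electronic energy above the separated molecules at ωB97M-V/def2-TZVP//B3LYP-D3(BJ)/def2-SVP in the gas phase.

Now we walk through the kinds of energy, one at a time. Our first stop is a barrier that comes to 9.0 kcal/mol in electronic energy with zero-point energy above the separated molecules at ωB97M-V/def2-TZVP//B3LYP-D3(BJ)/def2-SVP in the gas phase. With the geometry level on both sides of the comparison, the barrier, counted from the separated molecules, moves by 0.5 kcal/mol when electronic energy with zero-point energy takes the place of electronic energy at B3LYP-D3(BJ)/def2-SVP in the gas phase: the two values count as about the same.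

The enthalpy of activation is the difference in enthalpy between the transition state and the reactants, the heat that goes in at constant pressure to reach the saddle point. For this step we write a barrier that comes to 8.6 kcal/mol in enthalpy above the separated molecules at ωB97M-V/def2-TZVP//B3LYP-D3(BJ)/def2-SVP in the gas phase. In the calculation, the barrier, counted from the separated molecules, moves by 0.1 kcal/mol when enthalpy takes the place of electronic energy at B3LYP-D3(BJ)/def2-SVP in the gas phase: the two values count as about the same.

Free energy is the next column on the board, and there we find a barrier that comes to 22.1 kcal/mol in free energy (harmonic, 1 atm) above the separated molecules at ωB97M-V/def2-TZVP//B3LYP-D3(BJ)/def2-SVP in the gas phase. Side by side, the barrier, counted from the separated molecules, rises by 13.6 kcal/mol when free energy (harmonic, 1 atm) takes the place of electronic energy at B3LYP-D3(BJ)/def2-SVP in the gas phase.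

What happens once the low modes get their own treatment? We arrive at a barrier that comes to 22.7 kcal/mol in free energy (low modes after Grimme, 1 atm) above the separated molecules at ωB97M-V/def2-TZVP//B3LYP-D3(BJ)/def2-SVP in the gas phase.

One choice remains on the board, the standard state. Changing it gives a barrier that comes to 20.2 kcal/mol in free energy (harmonic, 1 M) above the separated molecules at ωB97M-V/def2-TZVP//B3LYP-D3(BJ)/def2-SVP in the gas phase. With the low modes treated as before, we have a barrier that comes to 20.8 kcal/mol in free energy (low modes after Grimme, 1 M) above the separated molecules at ωB97M-V/def2-TZVP//B3LYP-D3(BJ)/def2-SVP in the gas phase.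

Where does the step lead? We note a reaction energy of -68.8 kcal/mol in electronic energy between the minima at the two ends of the path at B3LYP-D3(BJ)/def2-SVP in the gas phase. We also note a reaction energy of -69.7 kcal/mol in electronic energy between the minima at the two ends of the path at ωB97M-V/def2-TZVP//B3LYP-D3(BJ)/def2-SVP in the gas phase.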